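The forecaster could see the drawn structures, the bonds that change, the level and the medium, and it could see no number from the calculation. The step as drawn is `CC[CH2:7][C:9](C)(C)[N+:2](=[O:8])[O-:4]>>CC[CH:7]=[C:9](C)C.[N:2](=[O:8])[OH:4]`. As drawn, from left to right, this step is a five-centre loss of nitrous acid from a nitroalkane.

Read the left side. C9 carries two methyl groups, the nitrogen N2 and the neighbouring carbon C7. C7 carries an ethyl group and the hydrogen H7, and O4 is one of the two oxygens on N2. Going across, H7-O4 forms, H7-C7 breaks, C9-N2 breaks, and C7-C9 rises to a double bond. The alkene on the right has three carbon groups on its two ends.

The forecaster pictured O4 reaching back for H7 while the carbon-nitrogen bond stretched, all in one motion. The forecaster reasoned that the two methyl groups on C9 would steady the positive character developing there. It reasoned that this should let C9-N2 loosen early and run ahead of the hydrogen transfer. The forecaster judged that this should put the barrier below that of a simple primary nitroalkane. It reasoned that the new alkene would add some pull, and it thought that only part of that would be felt at the transition state. The forecaster judged the nitro group a rather poor internal base, and it reasoned that this would work against the step. For the geometry, the forecaster expected a clearly stretched C9-N2, and it expected H7 to stay fairly close to C7. The new bond to O4 should be only partly made. The forecaster concluded that one motion running ahead and the other behind should put the transition state about midway along the path.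

What does the step cost? Before any figure, note that unless something else is named, an energy here is an electronic energy at ωB97M-V/def2-TZVP on geometries from B3LYP-D3(BJ)/def2-SVP in the gas phase, and a barrier is counted from the minimum at the reactant end of the path. For this loss of nitrous acid the calculation gives a 46.3 kcal/mol barrier in electronic energy above the minimum at the reactant end of the path at ωB97M-V/def2-TZVP//B3LYP-D3(BJ)/def2-SVP in the gas phase. The blind forecast of 39.0 kcal/mol for the barrier in electronic energy above the minimum at the reactant end of the path at ωB97M-V/def2-TZVP//B3LYP-D3(BJ)/def2-SVP in the gas phase came out 7.3 kcal/mol too low. The alkene and the acid at the far end of the step come with a 16.0 kcal/mol reaction energy in electronic energy between the minima at the two ends of the path at ωB97M-V/def2-TZVP//B3LYP-D3(BJ)/def2-SVP in the gas phase.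

Where does the hydrogen stand at the top of the climb? H7 starts on C7, with an H7-C7 distance of 1.10 Å at the reactant end of the path. Next comes an H7-C7 distance of 1.34 Å at the transition state. The forecast of 1.32 Å for H7-C7 came out 0.02 Å too short, which counts as a hit. O4 is the atom receiving H7, and here the optimised structures have an H7-O4 distance of 1.29 Å against an H7-O4 distance of 0.99 Å at the product end of the path.

Now the bond that holds the nitro group on its carbon. The structures give a C9-N2 distance of 1.55 Å at the reactant end of the path and a C9-N2 distance of 2.32 Å at the transition state. The forecast of 2.15 Å for C9-N2 came out 0.17 Å too short.

What moves at the top of the climb? The transition state has a single imaginary frequency of 1274i cm-1. Of the stretching of the three forming and breaking bonds in the imaginary mode, H7-O4 makes up 50%, and of the stretching of the three forming and breaking bonds in the imaginary mode, H7-C7 makes up 50%. Of the stretching of the three forming and breaking bonds in the imaginary mode, C9-N2 makes up 0%. Along the path H7-C7 and H7-O4 change together, and the path has a single stage. The four atoms around the new double bond are held at an angle H7-C7-C9-N2 of 6° at the transition state.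

Lengths alone leave the bonds hard to compare, so a second measure helps. The charges are IAO charges and the bond orders are of Wiberg's kind, in the IAO basis, at B3LYP-D3(BJ)/def2-SVP. On that scale the structure shows a bond order of 0.43 for H7-C7 at the transition state, a bond order of 0.40 for H7-O4 and a bond order of 0.18 for C9-N2. The bond order of C9-N2 at the transition state, 0.18, is smaller than that of H7-C7, 0.43. The carbon pair and the nitro group show a bond order of 1.38 for C7-C9 at the transition state, a bond order of 1.32 for N2-O4 and a bond order of 1.69 for N2-O8.

What of the charges on the hydrogen and the nitrogen? The hydrogen comes with a charge of 0.13 e on H7 at the reactant end of the path and a charge of 0.28 e on H7 at the transition state. For the nitrogen the pair is a charge of 0.54 e on N2 at the reactant end of the path and a charge of 0.26 e on N2 at the transition state.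

How far has each bond come? H7-O4 has covered 50% of the way to its product bond order. H7-C7 has covered 56% of the way to its product bond order. C9-N2 has covered 78% of the way to its product bond order. C9-N2 is further along than H7-O4 at the transition state. The three forming and breaking bonds have made 62% of their change in bond order on average at the transition state. The blind forecast that the transition state would be central does not hold: this is a late transition state.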